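`C[Si](C)(C)[CH:5]=[N+:6]=[N-:8].COC(=O)C[C:4]#[CH:7]`

Study notes, for later. The ring to keep in mind has five atoms: C5, N6 and N8 from the diazo compound, C4 and C7 from the alkyne. Every bond that matters here lies inside it. As drawn: `C[Si](C)(C)[CH:5]=[N+:6]=[N-:8].COC(=O)C[C:4]#[CH:7]>>COC(=O)C[C:4]1=[CH:7][C@H:5]([Si](C)(C)C)[N:6]=[N:8]1`.

Left side first. In `C[Si](C)(C)[CH:5]=[N+:6]=[N-:8]`, C5 carries one hydrogen and the trimethylsilyl group, N6 has the formal plus charge and N8 the formal minus charge. In `COC(=O)C[C:4]#[CH:7]`, C7 is the terminal alkyne carbon with its hydrogen, and C4 carries a methylene group that leads on to the methyl ester.

Right side: `COC(=O)C[C:4]1=[CH:7][C@H:5]([Si](C)(C)C)[N:6]=[N:8]1` has the five-membered ring closed and no formal charges left. Two bonds form, C5-C7 and N8-C4. C5-N6 drops to a single bond. C7-C4, triple on the left, is a double bond on the right, now inside the ring. N6-N8 is drawn double on both sides. In the drawn ring, C5 has four single bonds: to hydrogen, silicon, N6 and C7. The ester group and the trimethylsilyl group come through the drawing as they are.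

As drawn, from left to right, this step is a 1,3-dipolar cycloaddition of a diazo compound to an alkyne.

Three things to settle below: the place of the transition state on the path, its height, and how far the bond changes have come at it.

Conventions for everything below: the level is B3LYP-D3(BJ)/def2-SVP in the gas phase, the energies are given in electronic energy and a barrier is counted from the complex of the two partners, unless something else is named. Bond orders are Wiberg bond orders in the IAO basis.

The atom pairs to watch along the path are C5 with C7 and N8 with C4, the two that carry the new bonds. 25% of the way along the stretch of the path in which the bonds change, the electronic energy at B3LYP-D3(BJ)/def2-SVP in the gas phase lies 20.2 kcal/mol above the complex of the two partners; C5-C7 measures 2.28 Å (bond order 0.26), N8-C4 measures 2.35 Å (0.20).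

Where does the transition state lie? The transition state lies at 31% of the stretch of the path in which the bonds change.

How high is that saddle point? The calculation gives a barrier that comes to 20.7 kcal/mol above the complex of the two partners, in electronic energy at B3LYP-D3(BJ)/def2-SVP in the gas phase. Right beside it goes a barrier that comes to 22.3 kcal/mol above the complex of the two partners, in electronic energy at ωB97M-V/def2-TZVP//B3LYP-D3(BJ)/def2-SVP in the gas phase.

How far have the bond changes come at that point? Judged by how far the bond changes have come at the transition state, 26% on average (under 40% early, over 60% late), the transition state is early; the per cent of the stretch says where it lies on the way, which is another measure. The path has a single stage.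

Then C5-C7 and N8-C4 again, on the other side of the saddle point. 49% of the way along the stretch of the path in which the bonds change, the electronic energy at B3LYP-D3(BJ)/def2-SVP in the gas phase lies 13.5 kcal/mol above the complex of the two partners; C5-C7 measures 1.98 Å (bond order 0.64), N8-C4 measures 2.10 Å (0.52). From the point at 49% of that stretch the energy has 63.3 kcal/mol yet to fall to the minimum at the product end of the path. The step comes with a reaction energy of -49.8 kcal/mol between the minima at the two ends of the path, in electronic energy at B3LYP-D3(BJ)/def2-SVP in the gas phase.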